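The reactant `C[C:6]1(C)[CH:7]=[CH:1][C:5](c2ccc(Br)cc2)=[CH:8][S:4]1` carries two methyl groups on C6, the saturated ring carbon, which is bonded to S4 on one side and to C7 on the other. S4 is a divalent ring sulfur with C8 as its other neighbour, and C8 bears one hydrogen. C7 and C1 each bear one hydrogen and are joined by a ring double bond. C5 carries a phenyl ring with bromine para to the point of attachment, and a second ring double bond joins C5 to C8. The ring has six members, sulfur and five carbons, and no atom in it carries a formal charge. The reaction as drawn is `C[C:6]1(C)[CH:7]=[CH:1][C:5](c2ccc(Br)cc2)=[CH:8][S:4]1>>C[C:6](C)=[CH:7]/[CH:1]=[C:5](/c1ccc(Br)cc1)[CH:8]=[S:4]`. The step drawn here, read from left to right, is a six-electron ring opening of a 2H-thiopyran, in which the bond from sulfur to the saturated ring carbon breaks, to an open-chain thiocarbonyl compound with a cis middle double bond. S4-C6 breaks, which leaves S4 and C6 at opposite ends of an open chain. C7-C1 drops to a single bond, and C5-C8 drops to a single bond. In the product `C[C:6](C)=[CH:7]/[CH:1]=[C:5](\[CH:8]=[S:4])c1ccc(Br)cc1`, S4-C8 rises to a double bond, C6-C7 rises to a double bond, and C1-C5 rises to a double bond. S4 now bears C8 alone as the sulfur of the thiocarbonyl end, while C6, with its two methyl groups, is an alkene carbon at the other end of the chain. On geometries from B3LYP-D3(BJ)/def2-SVP throughout: electronic energies in the gas phase, with barriers from the reactant at its lowest located minimum. This step's barrier is 23.8 kcal/mol at B3LYP-D3(BJ)/def2-SVP and 32.0 kcal/mol at ωB97M-V/def2-TZVP: it moves by +8.2 kcal/mol. The moves of 290 steps computed alike in its class have the median +8.0 kcal/mol; eight of ten moves range from +7.2 kcal/mol to +8.5 kcal/mol: this step lies inside that span. The class's median added to the barrier at B3LYP-D3(BJ)/def2-SVP estimates the barrier at ωB97M-V/def2-TZVP for a next step computed alike, 0.8 kcal/mol being the allowance: for eight of ten or more of the counted steps the allowance was enough. By themselves this step's two barriers differ by 8.2 kcal/mol; the median puts the sum at 31.8 kcal/mol, a distance of 0.2 kcal/mol: within the allowance. The 290 steps counted include this step.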